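The step as drawn is `CC(C)O[C:10](=[O:4])[CH:9]=[C:6]=[O:1].c1csc([CH:2]=[O:3])c1>>CC(C)O[C:10]1=[CH:9][C:6](=[O:1])[O:3][C@@H:2](c2cccs2)[O:4]1`. The step drawn here, read from left to right, is a [4+2] cycloaddition of an alpha-oxoketene with a carbonyl compound to a 1,3-dioxin-4-one. In `CC(C)O[C:10](=[O:4])[CH:9]=[C:6]=[O:1]`, C6 is the ketene carbon, bonded by double bonds to both O1 and C9. C9 carries one hydrogen and the ester carbon C10, and C10 carries the carbonyl oxygen O4 and an isopropoxy group. In `c1csc([CH:2]=[O:3])c1`, the aldehyde carbon C2 carries one hydrogen and a thiophene ring, and it is bonded to O3 by a double bond. Two bonds form: O4-C2 joins the ester carbonyl oxygen to the aldehyde carbon, and C6-O3 joins the aldehyde oxygen to the ketene carbon. C2-O3 drops to a single bond, and O4-C10 drops to a single bond as well. C10-C9 rises to a double bond, and C9-C6 drops to a single bond. The product `CC(C)O[C:10]1=[CH:9][C:6](=[O:1])[O:3][C@@H:2](c2cccs2)[O:4]1` contains a six-membered ring made up of C10, C9, C6, O3, C2 and O4. In this ring, C6 is a carbonyl carbon bonded to O3, and C10 is an alkene carbon bonded to O4. C2 bears four different substituents, namely hydrogen, the thiophene ring, O3 and O4, and the product is drawn with one configuration at this new stereocentre. The level is B3LYP-D3(BJ)/def2-SVP throughout, and the kind of energy is electronic; the structures are the gas-phase ones throughout, and a solvent model is laid on them in single-point calculations; a barrier is counted from the separated molecules. This step has a barrier of 2.3 kcal/mol in the gas phase and one of 3.7 kcal/mol in a conductor-like polarizable continuum model of toluene, and the shift is +1.4 kcal/mol. With 86 steps of this class counted, the shifts centre on a median of +1.4 kcal/mol, with eight of ten inside +0.6 kcal/mol to +1.8 kcal/mol; this step, itself counted, lies within that span. When a further step of the class is taken up, the estimate of the barrier in the conductor-like model of toluene is the value in the gas phase plus 1.4 kcal/mol; the margin on that is 0.8 kcal/mol, the span's greatest distance from the median; what the margin covers is the shift's spread among the counted steps, not a model's error; with 0.8 kcal/mol of margin on 1.4 kcal/mol, eight cases of ten share the sign of the shift, while its size runs from +0.6 kcal/mol to +1.8 kcal/mol. For the step at hand, 2.3 kcal/mol plus 1.4 kcal/mol gives 3.7 kcal/mol, the very value computed in the conductor-like model of toluene, to the tenth; without the 1.4 kcal/mol of the rule the gap is 1.4 kcal/mol.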